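I start with what is drawn. The step is `CO/[CH:5]=[CH:9]\[CH:6]=[CH2:7].FC(F)C[CH:3]=[O:2]>>CO[C@@H:5]1[CH:9]=[CH:6][CH2:7][O:2][C@@H:3]1CC(F)F`. A methoxy group sits on C5, and C5 is one end of the chain C5, C9, C6, C7. The other end, C7, is a methylene end. C3 is the aldehyde carbon, O2 is its oxygen, and C3 carries a difluoroethyl group.

I commit to the bonds. Two bonds form: C5-C3 and C7-O2. C9-C6 rises to a double bond. C5-C9 drops to a single bond. C6-C7 drops to a single bond. C3-O2 drops to a single bond. The product holds a ring of six atoms: C5, C9, C6, C7, O2 and C3. The step drawn here, read from left to right, is a hetero-Diels-Alder reaction of a diene with a heterodienophile.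

Before any number, I take up the forecaster's reasoning. The forecaster mistakenly reasoned that the methoxy group would make C5 the nucleophilic end, though a donor on C5 gives that role to the far end, C7. On that premise, it expected C5 to line up with an electrophilic C3. The forecaster argued that the difluoroethyl group would pull density from C3. That supposedly complementary polarization should, the forecaster thought, lower the barrier below that of an unsubstituted diene and aldehyde. For the reaction energy, the forecaster reasoned that two pi bonds would become two sigma bonds. It judged that the conjugation of the diene and the methoxy group would be lost. It expected a clearly but not strongly exothermic step.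

Now the height of the barrier. I fix the convention first: energies are given in electronic energy at ωB97M-V/def2-TZVP//B3LYP-D3(BJ)/def2-SVP in the gas phase and a barrier is counted from the separated molecules, unless something else is named. This step's numbers are for its exo transition state. The calculation gives a 31.5 kcal/mol barrier at ωB97M-V/def2-TZVP//B3LYP-D3(BJ)/def2-SVP in the gas phase, in electronic energy, above the separated molecules. The blind forecast of 24.0 kcal/mol for the barrier in electronic energy above the separated molecules at ωB97M-V/def2-TZVP//B3LYP-D3(BJ)/def2-SVP in the gas phase came out 7.5 kcal/mol too low.

I move on through the kinds of energy for this same saddle point. With zero-point energy I get a 33.8 kcal/mol barrier at ωB97M-V/def2-TZVP//B3LYP-D3(BJ)/def2-SVP in the gas phase, in electronic energy with zero-point energy, above the separated molecules. Enthalpy gives a 32.7 kcal/mol barrier at ωB97M-V/def2-TZVP//B3LYP-D3(BJ)/def2-SVP in the gas phase, in enthalpy, above the separated molecules. Harmonic free energy gives a 47.8 kcal/mol barrier at ωB97M-V/def2-TZVP//B3LYP-D3(BJ)/def2-SVP in the gas phase, in free energy (harmonic, 1 atm), above the separated molecules.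

The treatment of low modes after Grimme places each vibration's entropy between that of a harmonic oscillator and that of a free rotor, closer to the rotor the softer the vibration, while zero-point energy and enthalpy stay harmonic. That treatment gives a 48.2 kcal/mol barrier at ωB97M-V/def2-TZVP//B3LYP-D3(BJ)/def2-SVP in the gas phase, in free energy (low modes after Grimme, 1 atm), above the separated molecules.

The standard state is my final change. The harmonic treatment gives a 45.9 kcal/mol barrier at ωB97M-V/def2-TZVP//B3LYP-D3(BJ)/def2-SVP in the gas phase, in free energy (harmonic, 1 M), above the separated molecules. The Grimme treatment gives a 46.3 kcal/mol barrier at ωB97M-V/def2-TZVP//B3LYP-D3(BJ)/def2-SVP in the gas phase, in free energy (low modes after Grimme, 1 M), above the separated molecules.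

Where does the step lead? The calculation finds a -26.1 kcal/mol reaction energy at ωB97M-V/def2-TZVP//B3LYP-D3(BJ)/def2-SVP in the gas phase, in electronic energy, between the separate, relaxed molecules of the two sides. The blind forecast of -25.0 kcal/mol for the reaction energy in electronic energy between the separate, relaxed molecules of the two sides at ωB97M-V/def2-TZVP//B3LYP-D3(BJ)/def2-SVP in the gas phase came out 1.1 kcal/mol too high, which counts as a hit. I also note a -20.4 kcal/mol reaction energy at ωB97M-V/def2-TZVP//B3LYP-D3(BJ)/def2-SVP in the gas phase, in electronic energy, between the minima at the two ends of the path. My final entry is a -15.9 kcal/mol reaction energy at B3LYP-D3(BJ)/def2-SVP in the gas phase, in electronic energy, between the minima at the two ends of the path.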